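`C/[N:4]=[CH:3]/[O:8][C:7](=O)c1ccoc1>>C[N:4]([CH:3]=[O:8])[C:7](=O)c1ccoc1`

`C/[N:4]=[CH:3]/[O:8][CH:7]=O>>C[N:4]([CH:3]=[O:8])[CH:7]=O`

Each of the two reactions drawn here, read from left to right, is a Mumm rearrangement.

One thing differs between the two: C7 carries a 3-furyl group in the 3-furyl member and a hydrogen in the hydrogen member. The rest of the reactant is the same in both. Reading along the chain: a methyl group on N4, a double bond between N4 and C3, one hydrogen on C3, then O8, then the carbonyl carbon C7. The acyl unit starts out on oxygen. In both members it shifts from O8 to N4: N4-C7 forms and O8-C7 breaks. In the same step C3-O8 rises to a double bond and C3-N4 drops to a single bond, leaving C3 as a formyl carbon on nitrogen. The changed group sits directly on C7, the atom that gains one bond and loses another. The 3-furyl group is a five-membered ring with one oxygen, attached through a ring carbon, and none of its ring bonds change as drawn. Each product is an imide: N4 carries the methyl group, the formyl carbon C3 and the acyl carbon C7. In the hydrogen member C7 ends as a second formyl carbon; in the 3-furyl member it stays joined to the ring.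

A gap is called only where it is larger than 1.0 kcal/mol; either member's barrier starts from the reactant at its lowest located minimum; no structure is optimised anew for either level: the geometries are those of B3LYP-D3(BJ)/def2-SVP; electronic energy and the gas phase apply to every barrier here.

At B3LYP-D3(BJ)/def2-SVP the calculation gives 23.2 kcal/mol for the 3-furyl member and 22.8 kcal/mol for the hydrogen member; with 0.4 kcal/mol between the two, the barriers are too close to call.

The 3-furyl member comes to a barrier of 25.1 kcal/mol at ωB97M-V/def2-TZVP, the hydrogen member to one of 23.8 kcal/mol; the hydrogen member's is the lower by 1.3 kcal/mol.

With the change of level the 3-furyl member's barrier moves by +1.9 kcal/mol and the hydrogen member's by +1.0 kcal/mol; the gap between the two, counted as the hydrogen member's barrier less the 3-furyl member's, changes from -0.4 kcal/mol to -1.3 kcal/mol, by 0.9 kcal/mol.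

Across 136 counted pairs of 109 reactions in this class, barriers move by 1.9 kcal/mol in the median, gaps by 0.5 kcal/mol, each taken without its sign; in eight of ten pairs the gap moves by 0.9 kcal/mol at most; where the gap is called at B3LYP-D3(BJ)/def2-SVP, in 70 pairs, the order holds at ωB97M-V/def2-TZVP in 63, turns in none and is too close to call in 7; this pair is among those counted.

With a further pair of the class in view, the estimate of the gap at ωB97M-V/def2-TZVP is the gap at B3LYP-D3(BJ)/def2-SVP, to within 0.9 kcal/mol in eight cases of ten; against a gap's 0.5 kcal/mol, a barrier's own median move is 1.9 kcal/mol: twice as much or more; how true either level is lies outside these numbers.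

This pair's gap moves by 0.9 kcal/mol, within the allowance of 0.9 kcal/mol; too close to call at B3LYP-D3(BJ)/def2-SVP, the pair's order is called at ωB97M-V/def2-TZVP: the hydrogen member has the lower barrier.

How often such an estimate holds was counted on some computed cases of the class; for further cases it may hold less often.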